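At the reactant end of the path, before any bond has started to change, there are two molecules and no ring. The step as a whole reads `C/[N+:8]([CH2-:6])=[CH:9]/C#N.C[C:3]#[C:1]CO>>C[N:8]1[CH2:6][C:1](CO)=[C:3](C)[C@H:9]1C#N`. The step drawn here, read from left to right, is a 1,3-dipolar cycloaddition of an azomethine ylide to an alkyne.

The ylide `[CH2-:6]/[N+:8](C)=[CH:9]\C#N` brings a chain of three atoms, C6, N8 and C9, and the ends of this chain are the atoms that react. C6 is a methylene end with two hydrogens and a formal negative charge. N8, in the middle, bears a formal positive charge and a methyl group, and a double bond joins it to C9. C9 holds one hydrogen and a cyano group. The alkyne `C[C:3]#[C:1]CO` brings two carbons, C1 and C3, joined by a triple bond. Its two ends carry different groups: C3 bears a methyl group, and C1 bears a hydroxymethyl group.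

Two bonds form on the way along the path, and each joins one molecule to the other. C9-C3 is a new bond, from the carbon with the cyano group to the carbon with the methyl group. C6-C1 is a new bond, from the methylene end to the carbon with the hydroxymethyl group. C3-C1 drops to a double bond: it is drawn triple on the left of the scheme and double on the right. The drawn structures show no bond that breaks.

The product `C[C:3]1=[C:1](CO)[CH2:6][N:8](C)[C@@H:9]1C#N` holds a five-membered ring of N8, C6, C1, C3 and C9, and it carries no formal charges. N8 keeps its methyl group and has three single bonds. The one double bond of the ring joins C1 and C3, and each of these two carbons keeps its group. C9 has four different neighbours, namely N8, C3, the cyano group and its hydrogen, and the product is drawn with one configuration at this carbon. C6 stays a methylene, now set between N8 and C1.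

How far a bond has come means the share that it has made of its change in Wiberg bond order between the path's two ends; energies are electronic, at B3LYP-D3(BJ)/def2-SVP, in the gas phase, counted from the complex of the two partners. The barrier comes to 8.2 kcal/mol, the reaction energy to -65.2 kcal/mol. At the saddle point C9-C3 measures 2.54 Å (bond order 0.19) and C6-C1 measures 2.31 Å (bond order 0.27). At the saddle point the two forming bonds have come 22% of their way on the mean; its class, 123 steps computed alike, has a median of 21%, with eight of ten from 15% to 23%: this step lies at the upper edge of that span, within a point of its end. These steps split at their median reaction energy, -67.2 kcal/mol: the more downhill half has its saddle points at a median of 19%, the other half at 22%: in this class the bonds have come less far at the saddle points of the more downhill steps; this step is of the less downhill half. Beside two other classes computed alike, from the most downhill on, each with its median reaction energy and the median of how far the bonds have come at its saddle points: this step's own class, 123 steps: -67.2 kcal/mol, 21%; 162 steps of the kind a [3,3]-sigmatropic rearrangement of an allylic cyanate or thiocyanate to an isocyanate or isothiocyanate: -29.8 kcal/mol, 38%; 45 steps of the kind a loss of dihydrogen from a cyclohexa-1,4-diene to an arene: -3.4 kcal/mol, 47%. A next step of this step's class has 6 points to allow for around the class's median: eight of ten or more of its steps keep within that; less far the more downhill that next step is.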